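`CC(C)C[C:7]1=[CH:1][C@@H:8](C)[S:5](=O)(=O)[CH2:2]1>>CC(C)C[C:7](/[CH:1]=[CH:8]/C)=[CH2:2].O=[S:5]=O`

`C[Si](C)(C)O[C:7]1=[CH:1][C@@H:8](C)[S:5](=O)(=O)[CH2:2]1>>C[Si](C)(C)O[C:7](/[CH:1]=[CH:8]/C)=[CH2:2].O=[S:5]=O`

One class holds both reactions shown: taken from left to right as drawn, either one is a cheletropic loss of sulfur dioxide from a 3-sulfolene to a diene.

One group is swapped between the two drawings and nothing else: the isobutyl member has an isobutyl group where the trimethylsiloxy member has a trimethylsiloxy group. On the left-hand side, each member is a single molecule, a five-membered ring made up of C7, C1, C8, S5 and C2, with two oxygens on S5 and a double bond between C7 and C1. On the right-hand side of each member stand two molecules: sulfur dioxide, which is S5 with its two oxygens, and an open-chain diene with the carbons C2, C7, C1 and C8 in a row. Two bonds to sulfur are gone: C8-S5 breaks and C2-S5 breaks. Within the carbon chain, C8-C1 rises to a double bond, C7-C2 rises to a double bond, and C1-C7 drops to a single bond. The changed group sits on C7 on both sides. C7 is itself an atom whose bonds change, and it stands next to C2, which loses its bond to S5. In the isobutyl member a carbon of the group is attached to C7; in the trimethylsiloxy member an oxygen of the group is attached to C7.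

A difference of 1.0 kcal/mol or less is too close to call; above that, the lower reaction energy is the more negative or less positive one; only the kind of energy changes; level and medium stay B3LYP-D3(BJ)/def2-SVP and the gas phase; for both members the reaction energy is taken between the separate, relaxed molecules of the two sides, right-hand side less left-hand side; the structures of reactants and products were optimised once, at B3LYP-D3(BJ)/def2-SVP, and their harmonic frequencies come from that level too; in the zero-point-corrected energy each molecule's electronic energy is raised by the zero-point energy of its harmonic vibrations.

For the reaction energy in electronic energy the calculation returns 11.2 kcal/mol for the isobutyl member and 8.6 kcal/mol for the trimethylsiloxy member; the trimethylsiloxy member's reaction energy is the lower of the two, by 2.6 kcal/mol.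

Taken in the zero-point-corrected energy, the reaction energy is 7.4 kcal/mol in the isobutyl member's case and 4.6 kcal/mol in the trimethylsiloxy member's; the two differ by 2.8 kcal/mol, with the trimethylsiloxy member the lower.

On paper, the trimethylsiloxy member's reaction forwards and the isobutyl member's backwards add up to an exchange, whose energy is the trimethylsiloxy member's reaction energy less the isobutyl member's.

The shifts from electronic energy to the zero-point-corrected energy are -3.8 kcal/mol (the isobutyl member) and -4.0 kcal/mol (the trimethylsiloxy member); the difference between the two changes by 0.2 kcal/mol, from -2.6 kcal/mol to -2.8 kcal/mol.

The count for this class covers 406 pairs built from 286 reactions: one reaction energy shifts by 3.5 kcal/mol and a pair's difference by 0.2 kcal/mol (median sizes); in eight pairs out of ten the difference changes by 0.3 kcal/mol at most; ranking is possible in electronic energy for 299 pairs: in the zero-point-corrected energy the ranking comes out the same in 292, opposite in none, too close to call in 7; this pair is one of the pairs counted for the class.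

Given a further pair from this class, the difference in electronic energy is kept as the estimate in the zero-point-corrected energy, with 0.3 kcal/mol either way covering eight cases out of ten; in 292 of the 299 ranked pairs the lower member stays the same; single reaction energies are shifted at least twice as much, 3.5 kcal/mol against 0.2 kcal/mol in the median; the accuracy of the harmonic treatment is not what these counts test.

The rule, applied to this pair, misses by 0.2 kcal/mol, within the 0.3 kcal/mol allowed; the trimethylsiloxy member stays the lower member, in electronic energy and in the zero-point-corrected energy.

How often such an estimate holds was counted on some computed cases of the class; for further cases it may hold less often.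

The electronic reaction energies are better taken from ωB97M-V/def2-TZVP, which on the same geometries gives +19.1 kcal/mol for the isobutyl member and +16.6 kcal/mol for the trimethylsiloxy member.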